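Notes on what the forecaster had: the structures, the bonds that change, the level and the medium. It had no number from the calculation. The step as drawn: `CC(C)[C:6]#[N+:3][O-:4].c1ccc([C:9]#[CH:5])nc1>>CC(C)[c:6]1[n:3][o:4][cH:5][c:9]1-c1ccccn1`

The step drawn here, read from left to right, is a 1,3-dipolar cycloaddition of a nitrile oxide to an alkyne.

Partner A is `CC(C)[C:6]#[N+:3][O-:4]`, which bears N3, O4 and C6, and partner B is `[CH:5]#[C:9]c1ccccn1`, which bears C5 and C9.

Reading the structures: in partner A, C6 is triple-bonded to N3, N3 carries the positive charge, O4 carries the negative charge, and C6 holds the isopropyl group. In partner B, C9 and C5 share a triple bond. C9 holds the pyridine ring, attached at the carbon next to the ring nitrogen, and C5 holds the terminal hydrogen. Two bonds form, C6-C9 and O4-C5. The product is a five-membered ring with the isopropyl group and the pyridine ring on neighbouring carbons.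

The forecaster reasoned that these neighbouring groups would make C6-C9 the harder contact to close. It reasoned that the pyridine ring could carry developing character at C9 once C5 was bonded. It expected O4-C5 to be the shorter forming bond at the transition state and C6-C9 the longer one. The forecaster judged that both bonds would still be long there, with the product ring far from formed. It concluded that the transition state would be central. The forecaster expected the barrier to have three parts: an intrinsic electronic barrier, an entropy cost for bringing two molecules together and an extra charge for this disfavored regiochemistry.

Now the calculation. The setting, unless another is named: free energy (low modes after Grimme, 1 M), ωB97M-V/def2-TZVP//B3LYP-D3(BJ)/def2-SVP, the gas phase, with a barrier measured from the separated molecules. Bond orders are Wiberg bond orders in the IAO basis and charges are IAO charges, at B3LYP-D3(BJ)/def2-SVP.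

The path has a single stage. The saddle point has a single imaginary frequency of 427i cm-1.

Take the carbon-carbon contact. The optimised structure has a C6-C9 distance of 2.28 Å at the transition state, and the forecast of 2.35 Å for C6-C9 is 0.07 Å longer than the calculated value and counts as a hit.

Of the stretching of the two forming bonds in the imaginary mode, C6-C9 makes up 60%.

Over at the oxygen end, the same structure shows an O4-C5 distance of 2.21 Å at the transition state. The forecast of 2.20 Å for O4-C5 is 0.01 Å shorter than the calculated value and counts as a hit.

For scale, the path ends with a C6-C9 distance of 1.45 Å at the product end of the path and an O4-C5 distance of 1.33 Å.

How far have the bonds come? The new contacts stand with C6-C9 with a bond order of 0.24 at the transition state and O4-C5 with a bond order of 0.25. Along the old framework the computed structure carries N3-O4 with a bond order of 1.39, C6-N3 with a bond order of 2.16 and C9-C5 with a bond order of 2.54. The two forming bonds have made 20% of their change in bond order on average. Alongside this comes a synchronicity of 0.99 at the transition state. The blind forecast that the transition state would be central does not hold: the saddle point is early.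

On the orbitals, the gap from the HOMO of partner B to the LUMO of partner A at B3LYP-D3(BJ)/def2-SVP, 7.5 eV, is larger than the gap from the HOMO of partner A to the LUMO of partner B at B3LYP-D3(BJ)/def2-SVP, 5.3 eV. As for charge flow, partner A has given up 0.04 e of charge at the transition state, and partner B has taken up 0.04 e of charge at the transition state.

The step as a whole comes out at a reaction energy that comes to -67.8 kcal/mol between the separate, relaxed molecules of the two sides, in free energy (low modes after Grimme, 1 M) at ωB97M-V/def2-TZVP//B3LYP-D3(BJ)/def2-SVP in the gas phase.

What does it cost to distort the partners into this geometry? The electronic distortion energy of partner B at B3LYP-D3(BJ)/def2-SVP in the gas phase, 7.8 kcal/mol, is smaller than that of partner A, 16.7 kcal/mol. In the energy balance, the 16.7 kcal/mol of electronic energy to distort partner A, the 7.8 kcal/mol of electronic energy to distort partner B and the electronic interaction energy of -17.0 kcal/mol between them add up to the barrier of 7.5 kcal/mol in electronic energy above the separated molecules at B3LYP-D3(BJ)/def2-SVP in the gas phase.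

Then the free energy. The calculation arrives at a barrier that comes to 24.3 kcal/mol above the separated molecules, in free energy (low modes after Grimme, 1 M) at ωB97M-V/def2-TZVP//B3LYP-D3(BJ)/def2-SVP in the gas phase. The blind forecast of 27.0 kcal/mol for the barrier in free energy (low modes after Grimme, 1 M) above the separated molecules at ωB97M-V/def2-TZVP//B3LYP-D3(BJ)/def2-SVP in the gas phase lies 2.7 kcal/mol over the calculated value.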